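A: Start with the reactant as drawn, `CO[C:2](=O)[C@:7]1(C)[CH:4]=[CH:5][C:3](c2cccnc2)=[CH:6]1`. C7 is the one saturated ring carbon. It carries a methyl group and the ester group, whose carbonyl carbon is C2.

B: And its neighbours in the ring?

A: C4 stands on one side and C6 on the other, each bearing a hydrogen. C4 is double-bonded to C5, and C6 is double-bonded to C3. C3 bears the pyridyl ring. A single bond links C5 to C3, giving a five-membered ring.

B: C6 therefore stands beside the carbon with the pyridyl ring, and C4 stands beside the unsubstituted C5. Where can C2 go?

A: To either neighbour of C7. The shift towards the group is drawn as `CO[C:2](=O)[C@:7]1(C)[CH:4]=[CH:5][C:3](c2cccnc2)=[CH:6]1>>CO[C:2](=O)[C@@H:6]1[C:7](C)=[CH:4][CH:5]=[C:3]1c1cccnc1`. Here C2-C6 forms and C2-C7 breaks. The ester group ends on C6, right beside C3, and the methyl group stays on C7. In the product ring, C7-C4 and C3-C5 are drawn double, while C6-C3 and C5-C4 are drawn single.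

B: And the other way round the ring?

A: The shift to the remote carbon is drawn as `CO[C:2](=O)[C@:7]1(C)[CH:4]=[CH:5][C:3](c2cccnc2)=[CH:6]1>>CO[C:2](=O)[C@H:4]1[C:7](C)=[CH:6][C:3](c2cccnc2)=[CH:5]1`. Here C2-C4 forms and C2-C7 breaks. The ester group ends on C4, with C5 between it and the carbon bearing the pyridyl ring. In this product ring, C7-C6 and C5-C3 are drawn double, while C4-C5 and C3-C6 are drawn single.

B: Both paths break the same bond and differ in the bond they form. What would one expect from the structures alone?

A: The forecaster expected that the shift to the remote carbon would have the lower barrier. The forecaster pictured a delocalised fragment of five ring carbons in each transition state. The forecaster reasoned that C3 would be the central atom of that fragment on the remote path, and that the pyridyl ring would conjugate there with a developing electron deficiency. The forecaster reasoned that C3 would be a nodal position on the path towards the group, and that the pyridyl ring could do little there. It argued that a move to C6 would set the ester group beside the pyridyl ring, while a move to C4 would set it beside C5. The forecaster guessed a figure for the gap by which the remote path should lie below the other.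

B: What comes out for the barriers?

A: Unless something else is named, an energy here is an electronic energy at ωB97M-V/def2-TZVP on geometries from B3LYP-D3(BJ)/def2-SVP in the gas phase, and a barrier is counted from the reactant at its lowest located minimum. The blind forecast that the shift to the remote carbon path would have the lower barrier does not hold: the barrier in electronic energy above the reactant at its lowest located minimum at ωB97M-V/def2-TZVP//B3LYP-D3(BJ)/def2-SVP in the gas phase on the shift towards the group path, 29.6 kcal/mol, is lower than that on the shift to the remote carbon path, 30.8 kcal/mol.

B: And the width of the gap?

A: The blind forecast of 2.0 kcal/mol for the gap by which the shift to the remote carbon path would lie below the other, both barriers taken in electronic energy above the reactant at its lowest located minimum at ωB97M-V/def2-TZVP//B3LYP-D3(BJ)/def2-SVP in the gas phase, came out 3.2 kcal/mol too large.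

B: Where does that leave the two paths side by side?

A: The barrier in electronic energy above the reactant at its lowest located minimum at ωB97M-V/def2-TZVP//B3LYP-D3(BJ)/def2-SVP in the gas phase of the shift towards the group path lies 1.2 kcal/mol below that of the shift to the remote carbon path. The shift towards the group path is favoured over the shift to the remote carbon path, of the paths computed.

B: Now the saddle points. What do the two changing bonds look like on the shift towards the group?

A: C2-C6 at the transition state of the shift towards the group path, 1.88 Å, and C2-C7, 1.87 Å, are about the same.

B: And on the remote path?

A: There C2-C4 takes the place of C2-C6: C2-C4 at the transition state of the shift to the remote carbon path, 1.90 Å, and C2-C7, 1.91 Å, are about the same.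

B: The bond that breaks is common to both paths. How do its two lengths compare?

A: Across the two saddle points, C2-C7 at the transition state of the shift to the remote carbon path, 1.91 Å, is longer than that bond at the transition state of the shift towards the group path, 1.87 Å.

B: How far have the paths come at those points?

A: For the changes in bonding, the bond orders are of Wiberg's kind, in the IAO basis, at B3LYP-D3(BJ)/def2-SVP. The transition state is central in both paths, and the two paths are about the same in the mean share of their change in bond order that the two forming and breaking bonds have made and the synchronicity, all at the transition state.

B: What about the two products?

A: The reaction energy in electronic energy between the separate, relaxed molecules of the two sides at ωB97M-V/def2-TZVP//B3LYP-D3(BJ)/def2-SVP in the gas phase on the shift towards the group path, -4.3 kcal/mol, is lower than that on the shift to the remote carbon path, -3.2 kcal/mol.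

B: And the barriers at the level used for the geometries?

A: The barrier in electronic energy above the reactant at its lowest located minimum at B3LYP-D3(BJ)/def2-SVP in the gas phase on the shift towards the group path, 26.6 kcal/mol, is lower than that on the shift to the remote carbon path, 28.3 kcal/mol.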